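In `C/[N:6]=[C:1](\C)[O:8][C:4](=O)c1cccc(C#N)c1>>C[N:6]([C:1](C)=[O:8])[C:4](=O)c1cccc(C#N)c1`, you have one bond to make, N6-C4, and one bond to break, O8-C4. As drawn, from left to right, this step is a Mumm rearrangement.

What are you looking at on the left? A single open-chain molecule, an isoimide. Start at C1: it carries a methyl group and two heteroatoms, N6 by a double bond and O8 by a single bond. N6 bears a methyl group of its own. O8 links C1 to C4, so this oxygen is a bridge between two carbons. And C4? It is an acyl carbon, with a carbonyl oxygen and a six-membered benzene ring on it. That ring carries a cyano group meta to the ring carbon bonded to C4. Neither the benzene ring nor the cyano group has a bond that changes in this step.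

Where does C4 go? Trace the chain from O8 through C1 to N6, and you see that C4 passes from one end of this three-atom chain to the other, within one molecule. The O8-C4 bond breaks and the N6-C4 bond forms. What happens at C1? C1-O8 rises to a double bond, and C1-N6 drops to a single bond.

So what is new on the right? An imide: N6 now bears three carbons, namely its methyl group, C1 and C4, and C1 is the carbonyl carbon of an acetyl group, with O8 as its oxygen.

Electronic energies in the gas phase, barriers from the reactant at its lowest located minimum; both levels on geometries from B3LYP-D3(BJ)/def2-SVP. -0.1 kcal/mol: by so much this step's barrier moves from B3LYP-D3(BJ)/def2-SVP, 20.3 kcal/mol, to B3LYP-D3(BJ)/def2-TZVP, 20.2 kcal/mol. Its class, 110 steps computed alike, has a median of -0.1 kcal/mol for that change, with eight of ten from -0.6 kcal/mol to +0.5 kcal/mol: this step lies inside that span. Between B3LYP-D3(BJ)/def2-SVP and B3LYP-D3(BJ)/def2-TZVP the class's median move is small, -0.1 kcal/mol: on a next step of this class computed alike it is the allowance that counts: 0.6 kcal/mol around the barrier at B3LYP-D3(BJ)/def2-SVP with the median added, as in eight of ten or more of these steps. For this step the sum is 20.2 kcal/mol and the barrier at B3LYP-D3(BJ)/def2-TZVP 20.2 kcal/mol: 0.0 kcal/mol apart, within the allowance; taken as it is, the barrier at B3LYP-D3(BJ)/def2-SVP misses that at B3LYP-D3(BJ)/def2-TZVP by 0.1 kcal/mol; this step is one of the 110 steps counted.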